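`Fc1ccc([C:2]#[N+:3][CH2-:7])cc1.Fc1ccc([C:5]#[CH:8])cc1>>Fc1ccc([C:2]2=[N:3][CH2:7][C:5](c3ccc(F)cc3)=[CH:8]2)cc1`

`Fc1ccc([C:2]#[N+:3][CH2-:7])cc1.c1ccc([C:5]#[CH:8])nc1>>Fc1ccc([C:2]2=[N:3][CH2:7][C:5](c3ccccn3)=[CH:8]2)cc1`

Read from left to right, both reactions drawn here are of one class: each is a 1,3-dipolar cycloaddition of a nitrile ylide to an alkyne.

In both reactions the ylide is one and the same molecule: its carbon C2 carries a 4-fluorophenyl group and is drawn with a triple bond to N3, N3 bears the positive formal charge, and the methylene carbon C7, bonded to N3, bears the negative one. Its partner in each case is a terminal alkyne, with a hydrogen on C8 and a ring on C5. In the 4-fluorophenyl member and the 2-pyridyl member alike, two bonds form, C2-C8 and C7-C5, and none breaks. The alkyne bond C8-C5 is triple in the reactant and double in the product. The carbon-nitrogen triple bond of the ylide is likewise drawn double in the product. The one group changed is the ring on C5: the 4-fluorophenyl member has a 4-fluorophenyl group there, with the fluorine at the para position, and the 2-pyridyl member has a 2-pyridyl group, attached through the ring carbon next to the ring nitrogen. C5 gains a bond in the reaction, so the changed group sits directly on a reacting atom. Each product holds a five-membered ring with one nitrogen atom. In that ring C2 is double-bonded to N3, C7 is a methylene carbon, and C5 is double-bonded to C8; C2 keeps the 4-fluorophenyl group of the ylide, and C5 keeps the changed group.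

Each structure is the one optimised in the gas phase, with the solvent model added by a single-point calculation; for either member a barrier is the height above the separated molecules; at 1.0 kcal/mol or less a gap counts as too close to call; electronic energy and the level B3LYP-D3(BJ)/def2-SVP apply to every barrier here. The 4-fluorophenyl member's barrier stands at 5.2 kcal/mol and the 2-pyridyl member's at 2.1 kcal/mol in the gas phase; the gap is 3.1 kcal/mol, and the lower barrier is the 2-pyridyl member's. In a conductor-like polarizable continuum model of acetonitrile, the 4-fluorophenyl member has a barrier of 6.3 kcal/mol and the 2-pyridyl member one of 4.1 kcal/mol, a gap of 2.2 kcal/mol with the 2-pyridyl member as the lower. Set against the gas phase, the conductor-like model of acetonitrile moves the 4-fluorophenyl member's barrier by +1.1 kcal/mol and the 2-pyridyl member's by +2.0 kcal/mol; the gap, the 2-pyridyl member's barrier less the 4-fluorophenyl member's, goes from -3.1 kcal/mol to -2.2 kcal/mol: a move of 0.9 kcal/mol. For the 136 pairs counted in this class, which 153 reactions make up, the median size of a barrier's move is 1.8 kcal/mol, that of a gap's move 0.5 kcal/mol; 0.9 kcal/mol or less is the move of eight gaps in ten; among the 99 pairs with a called gap in the gas phase the order is the same in the conductor-like model of acetonitrile for 89, the other way round for none and too close to call for 10; this pair is one of those counted. Should a further pair of this class come up, the gap in the gas phase carries over to the conductor-like model of acetonitrile as it is, within 0.9 kcal/mol in eight cases of ten; the barriers themselves move at least twice as far: 1.8 kcal/mol in the median against 0.5 kcal/mol; none of these numbers says how accurate the continuum model is. This pair's gap moves by 0.9 kcal/mol, within the allowance of 0.9 kcal/mol; the order of the two holds, with the 2-pyridyl member the lower in the gas phase as in the conductor-like model of acetonitrile.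

How often such an estimate holds was counted on some computed cases of the class; for further cases it may hold less often.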